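In `C[C:6](=[CH2:9])[O:3][CH2:8]/[CH:2]=[CH:5]/C#N>>C[C:6]([CH2:9][C@H:5](C#N)[CH:2]=[CH2:8])=[O:3]` one bond has to be made, C9-C5, and one has to be broken, O3-C8. Read along the reactant, O3 joins two carbon fragments: C6 carries a methyl group and a double bond to the methylene end C9, while C8 is a methylene group attached to C2, and C2 is double-bonded to C5, which bears the cyano group. The cyano group and C8 stand trans across that double bond as drawn. Counting along the chain gives C9, C6, O3, C8, C2 and C5, so the two ends of the chain are the atoms that have to meet, and the link at its centre is the one that has to go. The other four bonds of the chain change their order in answer. C6-O3 rises to a double bond, and O3 ends as the carbonyl oxygen of a methyl ketone. C9-C6 drops to a single bond. C8-C2 rises to a double bond, and C8 becomes the methylene end of a vinyl group. C2-C5 drops to a single bond. In the product C5 carries four different groups: a hydrogen, the cyano group, the vinyl group and the methylene carbon C9, and the structure is drawn with a defined configuration at that carbon. Neither the reactant nor the product as drawn contains a ring. At the saddle point the reacting atoms form a ring of six atoms, in a boat shape. How high does the calculation place that saddle point?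

No structure was relaxed in a solvent: each number there rests on single points at the gas-phase geometries and is set against the gas phase; energies are electronic, at B3LYP-D3(BJ)/def2-SVP, the barrier counted from the minimum at the reactant end of the path; 0.5 kcal/mol or less counts as about the same. The calculation gives this rearrangement a barrier of 29.8 kcal/mol in the gas phase. For acetonitrile, the conductor-like model lowers the barrier by 0.6 kcal/mol; SMD lowers it by 0.2 kcal/mol: the second counts as about the same as in the gas phase. For toluene, the conductor-like model lowers the barrier by 0.4 kcal/mol; SMD lowers it by 0.1 kcal/mol: both count as about the same as in the gas phase. Between the two solvents in the conductor-like model the barrier differs by 0.2 kcal/mol, which counts as about the same. The methyl group stays on C6 and the cyano group stays on C5 in both structures as drawn. Charges are IAO charges. The labelled atoms are C9, C6, O3, C8, C2 and C5, the six atoms of the chain as drawn in the reactant: C9-C5 forms, O3-C8 breaks, C6-O3 and C8-C2 rise to double bonds, and C9-C6 and C2-C5 drop to single bonds. At the transition state the labelled atoms bear 0.15 e more charge, signs aside, than at the reactant end of the path. In every 100 steps computed alike whose labelled atoms bear over 0.10 e more charge, signs aside, at the transition state, acetonitrile in the conductor-like model lowers the barrier in 64, raises it in 16 and leaves it about the same in 20: this step belongs to the 64 with the lower barrier; in SMD acetonitrile leaves this step's barrier about the same.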